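In `N#CCC1(CC#N)CC[C:8](=[O+:1][O-:3])[CH2:9]C1>>N#CCC1(CC#N)CC[C:8]([O:1][OH:3])=[CH:9]C1` one bond has to be made, H9-O3, and one has to be broken, H9-C9. As drawn, from left to right, this step is a 1,4-shift of a hydrogen from the syn alkyl group of a carbonyl oxide to its end oxygen. The reactant `N#CCC1(CC#N)CC[C:8](=[O+:1][O-:3])[CH2:9]C1` is a six-membered carbon ring bearing a carbonyl oxide. C8 is the ring carbon of that group: it is doubly bonded to O1, which carries a formal positive charge, and O1 is singly bonded to the end oxygen O3, which carries a formal negative charge. The molecule is neutral overall, with its two formal charges on adjacent oxygens. O3 has no hydrogen and is bonded to O1 alone. C8 also bears no hydrogen, and its two ring neighbours are both methylene carbons. One of them is C9, and H9 is one of its two hydrogens. Three bonds from C8 in either direction around the ring stands a quaternary carbon with two cyanomethyl groups. The product `N#CCC1(CC#N)C[CH:9]=[C:8]([O:1][OH:3])CC1` is a neutral cyclohexene with a hydroperoxy group on the ring. C9-C8 rises to a double bond, and C8-O1 drops to a single bond. O1 and O3 carry no formal charge in this molecule, O3 now bears the former H9, and C9 bears one hydrogen. In this class one molecule passes through the saddle point; level, geometries and harmonic frequencies: B3LYP-D3(BJ)/def2-SVP; an ideal gas, 298.15 K, 1 atm; barriers count from the reactant at its lowest located minimum. Zero-point energy, thermal enthalpy and entropy all change on the way up; the first two changes, and minus the temperature times the third, make the electronic barrier a free energy of activation. For this step the calculation gives 14.7 kcal/mol in electronic energy and 12.7 kcal/mol in free energy: its correction is -2.0 kcal/mol. The class is counted over 63 steps: their median correction is -2.4 kcal/mol, and four in five of them fall between -3.4 kcal/mol and -2.0 kcal/mol; the step told here lies at the upper end of that range. For a further step of the class: its electronic barrier less 2.4 kcal/mol, margin 1.0 kcal/mol: enough in at least four of five counted steps. 14.7 kcal/mol less 2.4 kcal/mol leaves 12.3 kcal/mol; computed: 12.7 kcal/mol; the gap, 0.4 kcal/mol, lies inside the margin.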